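The drawing `C[C:1](=[CH2:6])[O:8][CH2:7]/[CH:5]=[CH:2]/c1ccc(Cl)cc1>>C[C:1]([CH2:6][C@H:2](c1ccc(Cl)cc1)[CH:5]=[CH2:7])=[O:8]` puts a methyl group and the methylene end C6 on C1, ties C1 through O8 to C7, and hangs a chlorophenyl ring on C2. C7 is bonded to C5, and C5 is double-bonded to C2.

Which bonds must change? C6-C2 forms and O8-C7 breaks. C1-O8 rises to a double bond and C7-C5 rises to a double bond; C6-C1 drops to a single bond and C5-C2 drops to a single bond.

As drawn, from left to right, this step is a Claisen-type [3,3]-sigmatropic rearrangement of an allyl vinyl or allyl aryl ether, sulfide or amine.

At the transition state the reacting atoms form a ring of six atoms in a boat shape.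

What would one expect from these groups? The forecaster reasoned that the methyl group on C1 would help both the barrier and the reaction energy. It reasoned that the ring on C2 would lose its conjugation with the C5-C2 double bond, and that this would tax the reaction energy. The forecaster expected the boat to lie above the chair. It expected a downhill reaction tempered by that lost conjugation.

How high is the saddle point, then? Unless the sentence names something else, read every energy as electronic energy at ωB97M-V/def2-TZVP on geometries from B3LYP-D3(BJ)/def2-SVP in the gas phase and every barrier as measured from the reactant at its lowest located minimum. The calculation places it at a barrier of 35.6 kcal/mol above the reactant at its lowest located minimum, in electronic energy at ωB97M-V/def2-TZVP//B3LYP-D3(BJ)/def2-SVP in the gas phase.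

The blind forecast of 32.0 kcal/mol for the barrier in electronic energy above the reactant at its lowest located minimum at ωB97M-V/def2-TZVP//B3LYP-D3(BJ)/def2-SVP in the gas phase was 3.6 kcal/mol too low.

Does the kind of energy matter? The first correction gives a barrier of 33.9 kcal/mol above the reactant at its lowest located minimum, in electronic energy with zero-point energy at ωB97M-V/def2-TZVP//B3LYP-D3(BJ)/def2-SVP in the gas phase.

The enthalpy of activation is the heat content of the transition state minus that of the reactant, with vibrational and thermal terms included. For this step the figure is a barrier of 33.6 kcal/mol above the reactant at its lowest located minimum, in enthalpy at ωB97M-V/def2-TZVP//B3LYP-D3(BJ)/def2-SVP in the gas phase.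

Next in line stands a barrier of 34.8 kcal/mol above the reactant at its lowest located minimum, in free energy (harmonic, 1 atm) at ωB97M-V/def2-TZVP//B3LYP-D3(BJ)/def2-SVP in the gas phase. The treatment of the soft vibrations brings a barrier of 34.5 kcal/mol above the reactant at its lowest located minimum, in free energy (low modes after Grimme, 1 atm) at ωB97M-V/def2-TZVP//B3LYP-D3(BJ)/def2-SVP in the gas phase.

What does the standard state do? The harmonic treatment now gives a barrier of 34.8 kcal/mol above the reactant at its lowest located minimum, in free energy (harmonic, 1 M) at ωB97M-V/def2-TZVP//B3LYP-D3(BJ)/def2-SVP in the gas phase. The treatment of the soft vibrations gives a barrier of 34.5 kcal/mol above the reactant at its lowest located minimum, in free energy (low modes after Grimme, 1 M) at ωB97M-V/def2-TZVP//B3LYP-D3(BJ)/def2-SVP in the gas phase.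

From where is the count made? The minimum at the reactant end of the path is a starting point of its own, and from it the climb comes out as a barrier of 34.8 kcal/mol above the minimum at the reactant end of the path, in electronic energy at ωB97M-V/def2-TZVP//B3LYP-D3(BJ)/def2-SVP in the gas phase.

Where does the step lead? The step ends with a -17.3 kcal/mol reaction energy between the reactant and the product, each at its lowest located minimum, in electronic energy at ωB97M-V/def2-TZVP//B3LYP-D3(BJ)/def2-SVP in the gas phase.

The blind forecast of -14.0 kcal/mol for the reaction energy in electronic energy between the reactant and the product, each at its lowest located minimum at ωB97M-V/def2-TZVP//B3LYP-D3(BJ)/def2-SVP in the gas phase was 3.3 kcal/mol too high.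

The path has a -15.8 kcal/mol reaction energy between the minima at the two ends of the path, in electronic energy at ωB97M-V/def2-TZVP//B3LYP-D3(BJ)/def2-SVP in the gas phase.

The path also has a -14.2 kcal/mol reaction energy between the minima at the two ends of the path, in electronic energy at B3LYP-D3(BJ)/def2-SVP in the gas phase.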